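Start with the drawing: `C[Si](C)(C)C/[C:8]([CH:1]=[CH2:9])=[CH:5]/[CH:3]=[C:6]=O>>C[Si](C)(C)C[C:8]1=[CH:1][CH2:9][C:6](=O)[CH:3]=[CH:5]1`. C8 carries the trimethylsilylmethyl group and the vinyl unit C1-C9, and it is double-bonded to C5. C9 is a bare methylene end with no substituent. C6 is the central ketene carbon, bonded to oxygen and doubly to C3.

The step drawn here, read from left to right, is a six-electron ring closure of a dienylketene to a cyclohexa-2,4-dienone.

As drawn, C6-C9 is the one new bond, and no bond breaks. C1-C9, C5-C8 and C6-C3 each drop to a single bond, while C8-C1 and C3-C5 each rise to a double bond. The silyl-bearing group stays outside the new ring. A sceptic needs to know how far the closing bond has come at the saddle point, whether the other five bonds have moved with it, and what the whole change costs.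

The bond orders are of Wiberg's kind, in the IAO basis and the charges are IAO charges, at B3LYP-D3(BJ)/def2-SVP.

Take the closing bond. The optimised structure shows C6-C9 at 2.21 Å at the transition state, against C6-C9 at 1.53 Å at the product end of the path. How far is that in bonding terms? C6-C9 has covered 27% of the way to its product bond order at the transition state, with a bond order of 0.28 for C6-C9.

And the bonds that end up double? The calculation has a bond order of 1.28 for C3-C5 and a bond order of 1.24 for C8-C1. The three that end up single stand at a bond order of 1.46 for C6-C3, a bond order of 1.52 for C5-C8 and a bond order of 1.61 for C1-C9.

Where does this structure lie between the two ends? The transition state is early. Does the path pause anywhere on the way? The path runs in one stage.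

What charges do the two closing carbons carry? The path opens with 0.43 e on C6 at the reactant end of the path beside -0.29 e on C9. The same two atoms carry 0.39 e on C6 at the transition state and -0.33 e on C9.

How high is the climb? Unless something else is named, an energy here is an electronic energy at PBE0-D3(BJ)/def2-TZVP on geometries from B3LYP-D3(BJ)/def2-SVP in the gas phase, and a barrier is counted from the reactant at its lowest located minimum. The calculation gives a barrier of 11.5 kcal/mol in electronic energy above the reactant at its lowest located minimum at PBE0-D3(BJ)/def2-TZVP//B3LYP-D3(BJ)/def2-SVP in the gas phase. Does a polar continuum change the picture? Going from the gas phase to the SMD (solvation model based on density) continuum model of acetonitrile at B3LYP-D3(BJ)/def2-SVP, in electronic energy, moves the barrier, counted from the reactant at its lowest located minimum, by 0.4 kcal/mol, which counts as about the same.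

Where does the step end? It closes with a -28.2 kcal/mol reaction energy in electronic energy between the separate, relaxed molecules of the two sides at PBE0-D3(BJ)/def2-TZVP//B3LYP-D3(BJ)/def2-SVP in the gas phase.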